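A: Two bonds have to break in `CC[C@@:4]1([Cl:9])[N:8]=[N:2]1>>CC[C:4][Cl:9].[N:8]#[N:2]`: C4-N8 and C4-N2. The drawing shows no new bond forming.

B: What surrounds those two bonds in the reactant?

A: A three-membered ring of one carbon and two nitrogens. C4 bears Cl9 and an ethyl group, and N8 and N2 are joined by a double bond.

B: And across the arrow?

A: C4 keeps Cl9 and the ethyl group and has lost both ring nitrogens. N8 and N2 leave as `N#N`, drawn with a triple bond.

A: As drawn, from left to right, this step is a loss of dinitrogen from a diazirine to a carbene.

B: Then the open questions are plain. How high is the saddle point above the ring? Does that number stay put from one level of theory to another? And where does the step end in energy?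

A: A barrier needs its reference stated. Barriers are counted from the reactant at its lowest located minimum; unless something else is named they are given in electronic energy, in the gas phase, at ωB97M-V/def2-TZVP//B3LYP-D3(BJ)/def2-SVP. For this step the calculation finds a barrier in electronic energy above the reactant at its lowest located minimum at ωB97M-V/def2-TZVP//B3LYP-D3(BJ)/def2-SVP in the gas phase that comes to 35.0 kcal/mol.

B: The same saddle point can carry several numbers, though. What do other levels make of these structures?

A: With the saddle point and the minima on both sides kept as optimised at B3LYP-D3(BJ)/def2-SVP, the barrier in electronic energy above the reactant at its lowest located minimum in the gas phase comes to 34.2 kcal/mol at B3LYP-D3(BJ)/def2-SVP, 37.3 kcal/mol at M06-2X/def2-TZVP, 36.0 kcal/mol at PBE0-D3(BJ)/def2-TZVP and 35.0 kcal/mol at ωB97M-V/def2-TZVP.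

B: And each shift, counted against the level that gave the geometries?

A: Going from B3LYP-D3(BJ)/def2-SVP to M06-2X/def2-TZVP//B3LYP-D3(BJ)/def2-SVP, in electronic energy in the gas phase, raises the barrier, counted from the reactant at its lowest located minimum, by 3.1 kcal/mol. Beside it, going from B3LYP-D3(BJ)/def2-SVP to PBE0-D3(BJ)/def2-TZVP//B3LYP-D3(BJ)/def2-SVP, in electronic energy in the gas phase, raises the barrier, counted from the reactant at its lowest located minimum, by 1.8 kcal/mol.

B: Where does the step lead, then?

A: The step shows a reaction energy in electronic energy between the minima at the two ends of the path at B3LYP-D3(BJ)/def2-SVP in the gas phase that comes to 12.4 kcal/mol. The step also shows a reaction energy in electronic energy between the minima at the two ends of the path at ωB97M-V/def2-TZVP//B3LYP-D3(BJ)/def2-SVP in the gas phase that comes to 7.5 kcal/mol.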